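Exam question: trace the step `COC(=O)[CH:2]=[N+:4]=[N-:5].C/[N:9]=[CH:1]/CC(F)F>>COC(=O)[C@@H:2]1[N:4]=[N:5][N:9](C)[C@@H:1]1CC(F)F` along its path, from the drawn structures to the barrier and the reaction energy.

C2 carries one hydrogen and the methyl ester group, and it is doubly bonded to N4, the central nitrogen of the diazo unit. N4 bears the formal plus charge, and the terminal nitrogen N5, doubly bonded to N4, bears the formal minus charge. In the other partner, C1 carries one hydrogen and a methylene group that leads on to a difluoromethyl end, and it is doubly bonded to N9, which carries a methyl group. Reading the two sides of the arrow, two bonds form, C2-C1 and N5-N9. C2-N4 drops to a single bond, and C1-N9 drops to a single bond. The product as drawn holds a five-membered ring, with both formal charges gone. That ring has three nitrogen atoms in a row, N4, N5 and N9, with a double bond between N4 and N5 and the methyl group on N9. The ester group stays on C2.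

As drawn, from left to right, this step is a 1,3-dipolar cycloaddition of a diazo compound to an imine.

Two things remain open from the structures alone: where the transition state lies on the path, and how high it stands. What follows is electronic energy at B3LYP-D3(BJ)/def2-SVP in the gas phase wherever nothing else is named, with each barrier counted from the complex of the two partners. Bond orders are Wiberg bond orders in the IAO basis and charges are IAO charges.

The pairs to look at are C2-C1 and N5-N9, and at 24% of the stretch of the path in which the bonds change the electronic energy at B3LYP-D3(BJ)/def2-SVP in the gas phase is 21.7 kcal/mol above the complex of the two partners, with C2-C1 at 2.29 Å (bond order 0.21), N5-N9 at 2.27 Å (0.16).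

Where does the transition state lie? The transition state lies at 41% of the stretch of the path in which the bonds change.

How high does the energy stand there? In the calculation the step has a 25.8 kcal/mol barrier in electronic energy above the complex of the two partners at B3LYP-D3(BJ)/def2-SVP in the gas phase. Beside it stands a 26.6 kcal/mol barrier in electronic energy above the complex of the two partners at ωB97M-V/def2-TZVP//B3LYP-D3(BJ)/def2-SVP in the gas phase.

At the transition state the reacting atoms form a ring of five atoms. The carbonyl group on C2 is s-trans there, its oxygen on the side of its bond to C2 away from the double bond C2-N4.

How far have the bond changes come at that saddle point? Judged by how far the bond changes have come, the transition state is early. The path runs in one stage.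

Turning back to C2-C1 and N5-N9, at 50% of the stretch of the path in which the bonds change the electronic energy at B3LYP-D3(BJ)/def2-SVP in the gas phase is 24.0 kcal/mol above the complex of the two partners, with C2-C1 at 1.94 Å (bond order 0.62), N5-N9 at 2.02 Å (0.50).

At 50% of that stretch the path is not yet at its end: the energy there lies 34.0 kcal/mol above the minimum at the product end of the path. The computed step has a reaction energy of -10.0 kcal/mol in electronic energy between the minima at the two ends of the path at B3LYP-D3(BJ)/def2-SVP in the gas phase.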